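The step as drawn is `CCC(=O)[N:7]1[CH:1]=[CH:6][CH2:9]1>>CCC(=O)/[N:7]=[CH:1]/[CH:6]=[CH2:9]`. An acyl group sits on N7, with its carbonyl carbon bonded straight to the nitrogen. The other two neighbours of N7 are the ring carbons C1 and C9. C1 carries a double bond to C6, and C9 is a methylene carbon bonded to C6 by a single bond. The drawn reactant holds a four-membered ring of one nitrogen and three carbons.

As drawn, from left to right, this step is a ring opening of N-acyl-2-azetines to N-acyl-1-azadienes.

One bond breaks, N7-C9. Around it, N7-C1 rises to a double bond, C6-C9 rises to a double bond and C1-C6 drops to a single bond. That leaves several things open. How far has N7-C9 stretched at the transition state? Have the neighbouring bonds moved with it? Does the nitrogen or the methylene carbon take up charge as the ring opens? How high is the climb, and where does the step end?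

For what comes next, by bond order is meant the Wiberg bond order in the IAO basis, by charge the IAO charge, at B3LYP-D3(BJ)/def2-SVP. The calculation starts from N7-C9 at 1.48 Å at the reactant end of the path and reaches N7-C9 at 2.05 Å at the transition state. The same structure has an N7-C9 bond order of 0.56, and N7-C9 stands at 47% of its change in bond order. The neighbouring bonds show an N7-C1 bond order of 1.39, a C6-C9 bond order of 1.34 and a C1-C6 bond order of 1.51. Where does that place the saddle point between reactant and product? The transition state is central, and along the path the bonds change in one stage.

Now the charges on the two atoms of the breaking bond. The nitrogen appears as N7 with a charge of -0.16 e at the reactant end of the path, then as N7 with a charge of -0.25 e at the transition state. For the methylene end the pair is C9 with a charge of -0.12 e at the reactant end of the path, then C9 with a charge of -0.11 e at the transition state.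

That leaves the energy. The level is ωB97M-V/def2-TZVP//B3LYP-D3(BJ)/def2-SVP in the gas phase, the energies are given in electronic energy and a barrier is counted from the reactant at its lowest located minimum, unless something else is named. The ring opening has to cross a barrier that comes to 37.0 kcal/mol above the reactant at its lowest located minimum, in electronic energy at ωB97M-V/def2-TZVP//B3LYP-D3(BJ)/def2-SVP in the gas phase. The step ends with a -11.5 kcal/mol reaction energy between the reactant and the product, each at its lowest located minimum, in electronic energy at ωB97M-V/def2-TZVP//B3LYP-D3(BJ)/def2-SVP in the gas phase.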